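The forecaster could see the two structures and the bonds that change, along with the level of theory and the medium, but it could see no number of the calculation. The reaction as drawn is `O=[N+]([O-])c1ccc([C:9]#[N+:5][CH2-:4])cc1.CC[C:1]#[CH:7]>>CC[C:1]1=[CH:7][CH2:4][N:5]=[C:9]1c1ccc([N+](=O)[O-])cc1`. As drawn, from left to right, this step is a 1,3-dipolar cycloaddition of a nitrile ylide to an alkyne. Partner A is `[CH2-:4][N+:5]#[C:9]c1ccc([N+](=O)[O-])cc1`, which bears C4, N5 and C9, and partner B is `[CH:7]#[C:1]CC`, which bears C1 and C7.

The drawing alone settles the connectivity. In partner A, C9 carries a para-nitrophenyl group and is triply bonded to N5, which bears a formal positive charge. N5 is joined to C4, a methylene end with a formal negative charge. In partner B, C1 carries an ethyl group and is triply bonded to C7, the terminal carbon. Two bonds form, C9-C1 and C4-C7. The product has a five-membered ring with one nitrogen atom. In that ring, N5 is double-bonded to C9, C1 is double-bonded to C7, and C4 is a methylene group between C7 and N5.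

The forecaster thought this dipole highly reactive because C4 would hold a high-lying filled orbital. It reasoned that the main interaction would be donation from C4 into the alkyne. The nitrophenyl group on C9 was expected to pull electron density out of the dipole, which should temper the nucleophilicity of C4 and raise the barrier somewhat. The forecaster judged the alkyne unactivated and the dipole moderately deactivated, and it reasoned from these two points to a figure for the barrier in electronic energy. The two new bonds were expected to form unevenly. C4-C7 should be the shorter of the two at the transition state, driven by the nucleophilic ylide carbon. C9-C1 should be the longer because it joins the electron-poorer aryl end of the dipole to the more substituted alkyne carbon. The forecaster reasoned that no bond in either partner would break and that each triple bond would lose one pi component. It concluded that such a strongly exothermic step would have an early transition state.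

The height of the climb is the next question. The setting, unless another is named: electronic energy, ωB97X-D/def2-TZVP//B3LYP-D3(BJ)/def2-SVP, the gas phase, with a barrier measured from the separated molecules. The path runs in one stage, through a transition state with a single imaginary frequency of 390i cm-1. The calculation gives a 9.7 kcal/mol barrier at ωB97X-D/def2-TZVP//B3LYP-D3(BJ)/def2-SVP in the gas phase, in electronic energy, above the separated molecules. The blind forecast of 10.0 kcal/mol for the barrier in electronic energy above the separated molecules at ωB97X-D/def2-TZVP//B3LYP-D3(BJ)/def2-SVP in the gas phase turned out 0.3 kcal/mol too high, which counts as a hit. For the whole step, the energy balance is a -94.6 kcal/mol reaction energy at ωB97X-D/def2-TZVP//B3LYP-D3(BJ)/def2-SVP in the gas phase, in electronic energy, between the separate, relaxed molecules of the two sides.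

The geometry of the saddle point comes next, one forming bond at a time. The optimised structure has C9-C1 at 2.42 Å at the transition state. The forecast of 2.55 Å for C9-C1 turned out 0.13 Å too long, which counts as a hit. The same structure has C4-C7 at 2.46 Å. The forecast of 2.25 Å for C4-C7 turned out 0.21 Å too short. For scale, the path also contains C9-C1 at 1.50 Å at the product end of the path and C4-C7 at 1.50 Å. The motion across the saddle point involves both bonds: C9-C1 makes up 36% of the stretching of the two forming bonds in the imaginary mode, and C4-C7 makes up 64% of the stretching of the two forming bonds in the imaginary mode.

The frontier orbitals of the two partners come in here: the gap from the HOMO of partner A to the LUMO of partner B at B3LYP-D3(BJ)/def2-SVP, 7.0 eV, is larger than the gap from the HOMO of partner B to the LUMO of partner A at B3LYP-D3(BJ)/def2-SVP, 4.6 eV. The electronic structure at the saddle point can then be followed. By bond order is meant the Wiberg bond order in the IAO basis, by charge the IAO charge, at B3LYP-D3(BJ)/def2-SVP. Charge passes between the two molecules: partner A has given up 0.07 e of charge at the transition state, and partner B has taken up 0.07 e of charge at the transition state. The computed structure has C9-C1 with a bond order of 0.19 at the transition state and C4-C7 with a bond order of 0.22. Inside the two partners, the computed values are C1-C7 with a bond order of 2.64 and C4-N5 with a bond order of 1.44.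

How far each new bond has come is the remaining question. C9-C1 has made 18% of its change in bond order, and C4-C7 has made 21% of its change in bond order. At the transition state, C4-C7 and C9-C1 are about equally far along. The two forming bonds have made 19% of their change in bond order on average at the transition state. The blind forecast that the transition state would be early holds: this is an early transition state.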